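`C/[CH:8]=[CH:9]/[CH:2]=[CH2:6].O=C/[CH:1]=[CH:7]/C(F)(F)F>>C[C@@H:8]1[CH:9]=[CH:2][CH2:6][C@@H:1](C=O)[C@@H:7]1C(F)(F)F`

`CS/[CH:8]=[CH:9]/[CH:2]=[CH2:6].O=C/[CH:1]=[CH:7]/C(F)(F)F>>CS[C@@H:8]1[CH:9]=[CH:2][CH2:6][C@@H:1](C=O)[C@@H:7]1C(F)(F)F`

As drawn, from left to right, either reaction is a Diels-Alder reaction.

Same in the methyl member and the methylthio member: the alkene partner, with a C1-C7 double bond, a formyl group on C1 and a trifluoromethyl group on C7. The other molecule in each is a four-carbon chain running C8, C9, C2, C6, with double bonds between C8 and C9 and between C2 and C6, and a single bond between C9 and C2. C6 is a bare methylene end. Two bonds form in each reaction: C6-C1 and C8-C7. Nothing breaks outright. C1-C7 drops to a single bond, C6-C2 drops to a single bond, C9-C8 drops to a single bond, and C2-C9 rises to a double bond. The one group that changes sits on C8: a methyl group in the methyl member, a methylthio group, attached through its sulfur, in the methylthio member. That puts it directly on a reacting atom, the chain end that bonds to C7. Each product is a cyclohexene, a six-membered ring of C8, C9, C2, C6, C1 and C7, with its double bond between C9 and C2. The formyl, trifluoromethyl and varied groups stay on C1, C7 and C8, three neighbouring ring carbons.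

No structure is optimised anew in the solvent model: the geometries are the gas-phase ones; the zero of both barriers is the separated molecules; which barrier is the lower is said only for gaps over 1.0 kcal/mol; the numbers compared are electronic energies at B3LYP-D3(BJ)/def2-SVP. In the gas phase, the methyl member has a barrier of 6.9 kcal/mol and the methylthio member one of 7.4 kcal/mol: the two lie 0.5 kcal/mol apart, too close to call. The methyl member's barrier stands at 8.0 kcal/mol and the methylthio member's at 9.6 kcal/mol in a conductor-like polarizable continuum model of acetonitrile; the methyl member's is the lower by 1.6 kcal/mol. Between the gas phase and the conductor-like model of acetonitrile the two barriers move by +1.1 kcal/mol (the methyl member) and +2.2 kcal/mol (the methylthio member); the methylthio member's barrier less the methyl member's makes a gap of +0.5 kcal/mol before the change and of +1.6 kcal/mol after, a move of 1.1 kcal/mol. For the 3,459 pairs counted in this class, which 3,704 reactions make up, 0.8 kcal/mol is the median size of a barrier's move and 0.4 kcal/mol that of a gap's; eight of ten gaps move by 1.0 kcal/mol or less; 2,014 of the pairs have a gap that is called in the gas phase: in the conductor-like model of acetonitrile the order is kept in 1,714 of these, turned round in 3 and too close to call in 297; this pair is one of those counted. Turning to a further pair of the class, the estimate of the gap in the conductor-like model of acetonitrile is the gap in the gas phase, to within 1.0 kcal/mol in eight cases of ten; against a gap's 0.4 kcal/mol, a barrier's own median move is 0.8 kcal/mol: twice as much or more; these numbers leave aside how near the continuum model comes to the truth. With 1.1 kcal/mol, the move of this pair's gap lies beyond the 1.0 kcal/mol that eight of ten keep; and an order that cannot be called in the gas phase is called in the conductor-like model of acetonitrile: the lower barrier is the methyl member's.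

How often such an estimate holds was counted on some computed cases of the class; for further cases it may hold less often.

The gas-phase barriers are better taken from ωB97M-V/def2-TZVP, which on the same geometries gives 14.5 kcal/mol for the methyl member and 15.1 kcal/mol for the methylthio member.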